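The question is which bonds change between the labelled atoms in `CC(=O)c1ccc([C:7]2=[C:3](C)[CH2:6][C:8](=[O:2])[CH2:9]2)cc1>>CC(=O)c1ccc([C:7]([C:3](C)=[CH2:6])=[CH2:9])cc1.[C-:8]#[O+:2]`, and what barrier the step has.

As drawn, from left to right, this step is a cheletropic loss of carbon monoxide from a cyclic ketone to a diene.

C6-C8 and C9-C8 have to break: these are the two bonds that join the carbonyl carbon C8 to the rest of its ring. No bond forms between atoms that are apart in the reactant, and the other four changes are changes of order. C6-C3 rises to a double bond, C7-C9 rises to a double bond, and C3-C7 drops to a single bond. C8-O2 is drawn as a double bond in the ketone and as a triple bond in carbon monoxide, where C8 carries a formal negative charge and O2 a formal positive one.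

The reactant `CC(=O)c1ccc([C:7]2=[C:3](C)[CH2:6][C:8](=[O:2])[CH2:9]2)cc1` is a five-membered carbocycle, with C7, C3, C6, C8 and C9 in that order around the ring. Its carbon-carbon double bond joins C7 and C3, and C8 is the ketone carbon. The methylene carbons C6 and C9 flank C8, with C6 bonded to C3 and C9 bonded to C7. C3 bears a methyl group. C7 bears a benzene ring, and that ring carries an acetyl group at the position opposite C7. The acetyl group lies outside the bonds that change.

The product `[CH2:6]=[C:3](C)[C:7](=[CH2:9])c1ccc(C(C)=O)cc1` is an open chain with two terminal methylene groups, C6 on C3 and C9 on C7; C3 keeps its methyl group and C7 its benzene ring. Beside it stands `[C-]#[O+]`.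

Both barriers are electronic energies in the gas phase, counted from the reactant at its lowest located minimum, on geometries from B3LYP-D3(BJ)/def2-SVP. From B3LYP/def2-SVP to B3LYP-D3(BJ)/def2-SVP this step's barrier goes from 57.8 kcal/mol to 56.1 kcal/mol: by -1.7 kcal/mol. Eight of ten of the 378 steps of its class computed alike show a move between -1.8 kcal/mol and -0.6 kcal/mol, with a median of -1.1 kcal/mol: this step lies inside that span. For a next step of this class computed alike: add the class's median to the barrier at B3LYP/def2-SVP and allow for 0.7 kcal/mol: so near the sum came to the barrier at B3LYP-D3(BJ)/def2-SVP in eight of ten or more of these steps. Held against this step: the sum, 56.7 kcal/mol, lies 0.6 kcal/mol from the barrier at B3LYP-D3(BJ)/def2-SVP, 56.1 kcal/mol: inside the allowance.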